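`[CH:5]#[N+:2][S-:7].CC(=O)[C:3]1=[CH:6]CCCC1>>CC(=O)[C@@:3]12CCCC[C@@H:6]1[CH:5]=[N:2][S:7]2`

`[CH:5]#[N+:2][S-:7].CC(=O)O[C:3]1=[CH:6]CCCC1>>CC(=O)O[C@:3]12CCCC[C@H:6]1[CH:5]=[N:2][S:7]2`

The two reactions shown share their class: either one, taken from left to right as drawn, is a 1,3-dipolar cycloaddition of a nitrile sulfide to an alkene.

Both the acetyl member and the acetoxy member start from the same nitrile sulfide, in which C5 carries a hydrogen and a triple bond to N2, with a formal positive charge on N2 and a formal negative charge on S7. The partner on the left-hand side of each reaction is a six-membered carbocycle with one double bond. That double bond joins C3 and C6; C6 carries a hydrogen. The right-hand side of each reaction is a single molecule, in which a five-membered ring holding one sulfur and one nitrogen atom is fused to the six-membered carbocycle. Two bonds are new there, C5-C6 and S7-C3. C5-N2, triple on the left-hand side, is double on the right-hand side, C6-C3 drops to a single bond, and the formal charges on N2 and S7 are gone. The one group that is changed stands on C3: an acetyl group, attached through its carbonyl carbon, in the acetyl member, and an acetoxy group, attached through its ester oxygen, in the acetoxy member. On the left-hand side C3 carrying this group is an atom of the double bond; on the right-hand side the group stands on the same atom, at the ring fusion, where C3 also carries S7.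

At neither level is a structure relaxed again: reactants and products stand as optimised at B3LYP-D3(BJ)/def2-SVP; neither the kind of energy nor the medium changes: each number is an electronic reaction energy in the gas phase; two reaction energies within 1.0 kcal/mol of each other are too close to call; otherwise the more negative one is named as the lower; both reaction energies are defined alike: the difference between the separate, relaxed molecules of the two sides, with the left-hand side subtracted.

At B3LYP/def2-SVP, -32.3 kcal/mol is computed as the reaction energy of the acetyl member, -35.1 kcal/mol as that of the acetoxy member: the acetoxy member is lower in reaction energy by 2.8 kcal/mol.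

Taken at B3LYP-D3(BJ)/def2-SVP, the reaction energy is -42.7 kcal/mol in the acetyl member's case and -44.9 kcal/mol in the acetoxy member's; the acetoxy member's reaction energy is the lower of the two, by 2.2 kcal/mol.

The difference, the acetoxy member's reaction energy less the acetyl member's, is itself a reaction energy: that of a formal exchange, the acetoxy member's reaction run forwards and the acetyl member's run backwards.

As the level changes, the acetyl member's reaction energy shifts by -10.4 kcal/mol, the acetoxy member's by -9.8 kcal/mol; with its sign, the difference is -2.8 kcal/mol before and -2.2 kcal/mol after the change, 0.6 kcal/mol apart.

For this class the count runs over 1,143 pairs, which draw on 638 reactions: 0.8 kcal/mol is the median size of a difference's change, 10.1 kcal/mol that of a reaction energy's shift; in eight pairs out of ten the change is 1.9 kcal/mol or less; a lower member is named at B3LYP/def2-SVP in 887 pairs; at B3LYP-D3(BJ)/def2-SVP that member stays lower in 799, gives way in 6, and the call is too close in 82; the pairs counted for the class include this pair.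

Looking ahead to the next pair of this class, the difference at B3LYP-D3(BJ)/def2-SVP can be put equal to the one at B3LYP/def2-SVP, a rule that is off by 1.9 kcal/mol or less eight times out of ten; the ranking is kept in 799 of 887 ranked pairs; for a single reaction energy the median shift is 10.1 kcal/mol: at least twice a difference's 0.8 kcal/mol; whether either level is right in itself, these counts do not say.

The rule, applied to this pair, misses by 0.6 kcal/mol, within the 1.9 kcal/mol allowed; at B3LYP/def2-SVP as at B3LYP-D3(BJ)/def2-SVP, the lower reaction energy belongs to the acetoxy member.

How often such an estimate holds was counted on some computed cases of the class; for further cases it may hold less often.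

On the same geometries the more reliable ωB97M-V/def2-TZVP gives reaction energies of -49.7 kcal/mol for the acetyl member and -52.3 kcal/mol for the acetoxy member.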